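A: Begin with what the forecaster had in front of it: the structures, the bonds that change, the level, the medium and the question. It had no number from the calculation, neither an energy nor a distance nor a bond order. The step as drawn is `C[C@:1]12[C@@H](C3CC3)[C@H]([N+](=O)[O-])[C@H:3]([CH:5]=[N:4]1)[N:9]=[N:6]2>>C[C:1]1=[N:4][CH:5]=[CH:3][C@@H]([N+](=O)[O-])[C@@H]1C1CC1.[N:9]#[N:6]`.

B: What do the drawings tell a reader before any calculation?

A: As drawn, from left to right, this step is a retro-Diels-Alder loss of dinitrogen from the bicyclic adduct of an azine and an alkene.

A: In the reactant, C1 carries a methyl group and is bonded to N4, N6 and the carbon bearing the cyclopropyl group. C3 carries one hydrogen and is bonded to N9, C5 and the carbon bearing the nitro group. N6 and N9 are joined by a double bond and bridge C1 and C3, and a second bridge runs through N4 and C5.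

B: Which bonds have to change?

A: C1-N6 and N9-C3 break, and dinitrogen leaves. N6-N9 rises to a triple bond. C1-N4 rises to a double bond, C3-C5 rises to a double bond, and C5-N4 drops to a single bond. A six-membered ring remains, with the nitro group and the cyclopropyl group on neighbouring carbons.

B: What did the forecaster make of the two breaking bonds?

A: The forecaster reasoned that a quaternary C1 with its methyl group would support developing positive or radical character better than C3. It argued that the withdrawing nitro group would give C3 no such help. It concluded that C1-N6 would be stretched further than N9-C3 at the transition state.

B: And the height of the climb, and the look of the transition state?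

A: The forecaster argued that lengthening two carbon-nitrogen bonds at once would take a hard push, and it judged the barrier by that cost. The forecaster pictured both bonds stretched partway toward separation with the product geometry still remote. It concluded that the transition state would be central.

B: Then to the calculation. Take C1-N6.

A: The optimised structure has a C1-N6 distance of 1.52 Å at the reactant end of the path. Then comes a C1-N6 distance of 1.78 Å at the transition state. The forecast of 2.20 Å for C1-N6 was 0.42 Å too long.

B: And N9-C3?

A: Its computed path opens with an N9-C3 distance of 1.51 Å at the reactant end of the path. Next stands an N9-C3 distance of 1.84 Å at the transition state. The forecast of 2.00 Å for N9-C3 was 0.16 Å too long.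

B: How do the two stand beside each other?

A: N9-C3 at the transition state, 1.84 Å, is longer than C1-N6, 1.78 Å. By these lengths, the blind forecast that C1-N6 would be stretched further than N9-C3 does not hold.

B: What do the bond orders add?

A: The bond orders are of Wiberg's kind, in the IAO basis and the charges are IAO charges, at B3LYP-D3(BJ)/def2-SVP. The bond order of C1-N6 at the transition state, 0.60, and that of N9-C3, 0.58, are about the same.

B: And the bonds that only change their order?

A: The same structure carries an N6-N9 bond order of 2.32 at the transition state, a C1-N4 bond order of 1.22 and a C3-C5 bond order of 1.22. Beside these comes a C5-N4 bond order of 1.62.

B: How far along are the two breaking bonds, then?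

A: C1-N6 stands at 35% of its change in bond order, and N9-C3 stands at 38% of its change in bond order. The two breaking bonds have made 36% of their change in bond order on average. N9-C3 and C1-N6 are about equally far along at the transition state, with a synchronicity of 0.96 at the transition state. The path has a single stage.

B: So what shape has the transition state?

A: The blind forecast that the transition state would be central does not hold: this is an early transition state.

B: On to the energies. What is the footing?

A: Unless something else is named, an energy here is an electronic energy at ωB97M-V/def2-TZVP on geometries from B3LYP-D3(BJ)/def2-SVP in the gas phase, and a barrier is counted from the reactant at its lowest located minimum.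

B: What does the whole step yield?

A: The calculation arrives at a reaction energy in electronic energy between the separate, relaxed molecules of the two sides at ωB97M-V/def2-TZVP//B3LYP-D3(BJ)/def2-SVP in the gas phase that comes to -36.6 kcal/mol.

B: Does a continuum medium move the barrier?

A: In one computed case, going from the gas phase to the SMD (solvation model based on density) continuum model of toluene at B3LYP-D3(BJ)/def2-SVP, in electronic energy, moves the barrier, counted from the reactant at its lowest located minimum, by 0.8 kcal/mol, which counts as about the same. In another, going from the gas phase to the SMD (solvation model based on density) continuum model of acetonitrile at B3LYP-D3(BJ)/def2-SVP, in electronic energy, raises the barrier, counted from the reactant at its lowest located minimum, by 2.0 kcal/mol.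

B: And across the levels?

A: With the saddle point and the minima on both sides kept as optimised at B3LYP-D3(BJ)/def2-SVP, the barrier in electronic energy above the reactant at its lowest located minimum in the gas phase comes to 6.1 kcal/mol at B3LYP-D3(BJ)/def2-SVP, 8.6 kcal/mol at M06-2X/6-311+G(d,p), 8.4 kcal/mol at M06-2X/def2-TZVP, 9.3 kcal/mol at PBE0-D3(BJ)/def2-SVP and 9.5 kcal/mol at ωB97M-V/def2-TZVP. The blind forecast of 32.0 kcal/mol for the barrier in electronic energy above the reactant at its lowest located minimum at ωB97M-V/def2-TZVP//B3LYP-D3(BJ)/def2-SVP in the gas phase was 22.5 kcal/mol too high.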